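A: Start from the drawing. In `C/[C:1](N)=[C:4](/O)[C:2](N)=[O:5]>>C[C:1]1(N)[O:5][C:2](N)=[C:4]1O` the amide oxygen O5 reaches across to C1, and C1-O5 forms, so a ring of four atoms closes. C1 carries an amino group, C4 a hydroxyl group, C2 the amide nitrogen.

B: And the one change?

A: It sits on C1 itself, the carbon that takes the new bond. The methyl member is `C/C(N)=C(/O)C(N)=O`, and the hydrogen member is `N/C=C(\O)C(N)=O`.

B: What would one say from the structures alone?

A: The forecaster reasoned that a methyl group on the alkene carbon would steady the open chain more than it would steady the saturated ring carbon. It thought that the transition state would profit less from the group than the reactant. The forecaster also argued that a methyl group would need more room than a hydrogen in the compact ring, next to the hydroxyl group and the ring oxygen. A little electronic help from the methyl group at the carbon under attack was expected to count for less than these two effects.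

B: Then we need energies. Under which convention?

A: In what follows, energies are given in electronic energy at ωB97M-V/def2-TZVP//B3LYP-D3(BJ)/def2-SVP in the gas phase, unless something else is named, and a barrier is counted from the minimum at the reactant end of the path. On the order of the two barriers: the blind forecast that the hydrogen member would have the lower barrier does not hold: the barrier in electronic energy above the minimum at the reactant end of the path at ωB97M-V/def2-TZVP//B3LYP-D3(BJ)/def2-SVP in the gas phase for the methyl member, 47.8 kcal/mol, is lower than that for the hydrogen member, 49.3 kcal/mol.

B: How wide is the gap?

A: The calculation gives it directly: the barrier in electronic energy above the minimum at the reactant end of the path at ωB97M-V/def2-TZVP//B3LYP-D3(BJ)/def2-SVP in the gas phase of the methyl member lies 1.5 kcal/mol below that of the hydrogen member. On the size of the gap: the blind forecast of 2.5 kcal/mol for the gap by which the hydrogen member would lie below the other, both barriers taken in electronic energy above the minimum at the reactant end of the path at ωB97M-V/def2-TZVP//B3LYP-D3(BJ)/def2-SVP in the gas phase, came out 4.0 kcal/mol too large.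

B: Now the transition states. The group stands on C1. The bond to ask about is C1-O5. How far has it come?

A: A word on the measure: by bond order is meant the Wiberg bond order in the IAO basis, at B3LYP-D3(BJ)/def2-SVP. Set side by side, the share of its change in bond order that C1-O5 has made at the transition state of the hydrogen member, 61%, and that at the transition state of the methyl member, 57%, are about the same.

B: Where on the path does each saddle point lie?

A: According to the calculation, the transition state of the methyl member is central, and the transition state of the hydrogen member is late.

B: And where does the step end?

A: At the oxete end the calculation finds that the reaction energy in electronic energy between the minima at the two ends of the path at ωB97M-V/def2-TZVP//B3LYP-D3(BJ)/def2-SVP in the gas phase for the methyl member, 42.4 kcal/mol, is lower than that for the hydrogen member, 43.9 kcal/mol. So the forecaster's guess that the methyl group would steady the open chain more than the ring does not hold at this level.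

B: What do the barriers look like at the level of the geometries?

A: There the calculation gives a 51.1 kcal/mol barrier in electronic energy above the minimum at the reactant end of the path at B3LYP-D3(BJ)/def2-SVP in the gas phase for the methyl member. Beside it stands a 51.3 kcal/mol barrier in electronic energy above the minimum at the reactant end of the path at B3LYP-D3(BJ)/def2-SVP in the gas phase for the hydrogen member.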